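Notes for later, one step only: `FC(F)(F)O[C:6](=[CH2:2])[CH2:8][CH2:9][C:5](OC(F)(F)F)=[CH2:7]>>FC(F)(F)O[C:6]([CH2:2][CH2:7][C:5](OC(F)(F)F)=[CH2:9])=[CH2:8]`. On the left, C5 and C6 each carry a trifluoromethoxy group, and each is an alkene carbon with a methylene end, C7 on C5 and C2 on C6. C8 sits on C6 and C9 sits on C5, and these two methylene carbons are joined by the single bond C8-C9 in the middle of the chain. Reading left to right, C2-C7 forms and C8-C9 breaks. C6-C8 and C9-C5 each rise to a double bond, while C2-C6 and C5-C7 each drop to a single bond. The trifluoromethoxy groups stay on C5 and C6 on both sides.

The step drawn here, read from left to right, is a Cope rearrangement. The molecules on the two sides of this step are the same, though atoms have changed places: the step is degenerate.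

The saddle point and the minima on both sides were optimised at B3LYP-D3(BJ)/def2-SVP in the gas phase. At the saddle point, the reacting atoms form a ring of six atoms, in a boat. Every other level here is a single point on those geometries. How high is the saddle point above the reactant at the geometry's own level? What does each single point give, and by how much does each differ from the geometry's own level?

What follows is electronic energy at B3LYP-D3(BJ)/def2-SVP in the gas phase, with each barrier counted from the reactant at its lowest located minimum, wherever nothing else is named. The optimised saddle point comes with a 40.1 kcal/mol barrier at B3LYP-D3(BJ)/def2-SVP in the gas phase, in electronic energy, above the reactant at its lowest located minimum. The single points start with a 39.5 kcal/mol barrier at B3LYP-D3(BJ)/def2-TZVP//B3LYP-D3(BJ)/def2-SVP in the gas phase, in electronic energy, above the reactant at its lowest located minimum. The next one yields a 41.5 kcal/mol barrier at PBE0-D3(BJ)/def2-TZVP//B3LYP-D3(BJ)/def2-SVP in the gas phase, in electronic energy, above the reactant at its lowest located minimum. Then comes a 46.4 kcal/mol barrier at ωB97X-D/def2-TZVP//B3LYP-D3(BJ)/def2-SVP in the gas phase, in electronic energy, above the reactant at its lowest located minimum. Closing the list stands a 44.2 kcal/mol barrier at M06-2X/6-31G(d)//B3LYP-D3(BJ)/def2-SVP in the gas phase, in electronic energy, above the reactant at its lowest located minimum.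

Now the reaction energies. The optimised minima come with a reaction energy of 0.0 kcal/mol at B3LYP-D3(BJ)/def2-SVP in the gas phase, in electronic energy, between the reactant and the product, each at its lowest located minimum. Two of the single points come with a reaction energy of 0.0 kcal/mol at B3LYP-D3(BJ)/def2-TZVP//B3LYP-D3(BJ)/def2-SVP in the gas phase, in electronic energy, between the reactant and the product, each at its lowest located minimum and a reaction energy of 0.0 kcal/mol at PBE0-D3(BJ)/def2-TZVP//B3LYP-D3(BJ)/def2-SVP in the gas phase, in electronic energy, between the reactant and the product, each at its lowest located minimum. The remaining two come with a reaction energy of 0.0 kcal/mol at ωB97X-D/def2-TZVP//B3LYP-D3(BJ)/def2-SVP in the gas phase, in electronic energy, between the reactant and the product, each at its lowest located minimum and a reaction energy of 0.0 kcal/mol at M06-2X/6-31G(d)//B3LYP-D3(BJ)/def2-SVP in the gas phase, in electronic energy, between the reactant and the product, each at its lowest located minimum.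

Now the barriers again, level by level, in the same order. To start, set against B3LYP-D3(BJ)/def2-SVP, B3LYP-D3(BJ)/def2-TZVP//B3LYP-D3(BJ)/def2-SVP moves the barrier, counted from the reactant at its lowest located minimum, by 0.6 kcal/mol: the two values count as about the same; both barriers are in electronic energy in the gas phase. Next, set against B3LYP-D3(BJ)/def2-SVP, PBE0-D3(BJ)/def2-TZVP//B3LYP-D3(BJ)/def2-SVP raises the barrier, counted from the reactant at its lowest located minimum, by 1.4 kcal/mol; both barriers are in electronic energy in the gas phase. After that, set against B3LYP-D3(BJ)/def2-SVP, ωB97X-D/def2-TZVP//B3LYP-D3(BJ)/def2-SVP raises the barrier, counted from the reactant at its lowest located minimum, by 6.3 kcal/mol; both barriers are in electronic energy in the gas phase. And for the final single point, set against B3LYP-D3(BJ)/def2-SVP, M06-2X/6-31G(d)//B3LYP-D3(BJ)/def2-SVP raises the barrier, counted from the reactant at its lowest located minimum, by 4.1 kcal/mol; both barriers are in electronic energy in the gas phase.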